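By the saddle point, which has gone further, the bond being made or the bond being broken?

I start by writing the step down: `CS[C:4](=[S:9])[O:1][CH2:7]/[CH:8]=[CH:5]/C1CCC1>>CS[C:4]([S:9][C@H:5](C1CCC1)[CH:8]=[CH2:7])=[O:1]`

As drawn, from left to right, this step is a [3,3] rearrangement of an O-allylic thiono compound to the S-allylic thiolo compound, drawn as one step.

I read the left side atom by atom. C4 carries the methylsulfanyl group, S9 by a double bond, and O1 by a single bond. O1 is bonded to C7, a methylene carbon. C7 is joined to C8, and C8 is double-bonded to C5. C5 bears a cyclobutyl ring of four carbons. That is the carbon S9 must reach.

Now the right side. S9-C5 forms. O1-C7 breaks. The other bonds in the chain shift with them. C4-O1 rises to a double bond, and S9-C4 drops to a single bond. C7-C8 rises to a double bond, and C8-C5 drops to a single bond.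

So I have two questions. Is there an intermediate on the way? And does sulfur arrive at C5 while O1 still holds C7?

I take the intermediate first. The path has a single stage. At the saddle point the reacting atoms form a ring of six atoms, a boat.

Next, the lengths. The optimised structure has S9-C5 at 2.65 Å and O1-C7 at 1.96 Å at the transition state. I place these between the two ends, with O1-C7 at 1.45 Å at the reactant end of the path and S9-C5 at 1.86 Å at the product end of the path.

Lengths alone leave me short of a comparison, so I turn to bond orders. Charges are IAO charges and bond orders are Wiberg bond orders in the IAO basis, at B3LYP-D3(BJ)/def2-SVP. The saddle point carries a bond order of 0.26 for S9-C5 at the transition state and a bond order of 0.37 for O1-C7. S9-C5 has covered 27% of the way to its product bond order. O1-C7 has covered 58% of the way to its product bond order. That settles my opening question. Along the path S9-C5 lags behind O1-C7.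

Where does this point lie between reactant and product? On average the two forming and breaking bonds stand at 43% of their change in bond order at the transition state, and this is a central transition state.

What happens to the charge on the departing oxygen? The calculation sets -0.30 e on O1 at the reactant end of the path beside -0.39 e on O1 at the transition state.

Now the cost. The setting, unless another is named: free energy (low modes after Grimme, 1 atm), ωB97M-V/def2-TZVP//B3LYP-D3(BJ)/def2-SVP, the gas phase, with a barrier measured from the minimum at the reactant end of the path. How high is the climb? The calculation gives a 27.5 kcal/mol barrier at ωB97M-V/def2-TZVP//B3LYP-D3(BJ)/def2-SVP in the gas phase, in free energy (low modes after Grimme, 1 atm), above the minimum at the reactant end of the path.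

Where does the step end? It ends at a -12.4 kcal/mol reaction energy at ωB97M-V/def2-TZVP//B3LYP-D3(BJ)/def2-SVP in the gas phase, in free energy (low modes after Grimme, 1 atm), between the minima at the two ends of the path.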